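`CO[C:6]([CH:8]=[CH2:1])=[CH2:7].CO/[CH:9]=[CH:3]/[N+](=O)[O-]`

Look at the two structures with me, and start where the forecaster started, with nothing but the drawings. The forecaster thought at once of a ring closure in which both ends of the four-carbon chain would meet the two alkene carbons in one uneven motion. The forecaster reasoned that the methoxy group on C6 would push electron density toward C7. It reasoned that the nitro group on C3 would leave C9 as the carbon most ready to accept that density. The forecaster argued that the methoxy group on C9 should feed some density back and blunt that readiness. From this unequal match it expected the C7-C9 contact to be the tighter of the two at the saddle point, and it expected C1-C3 to remain much more open. The same methoxy group on C9 was expected to stretch the C7-C9 distance a touch. What about the height of the climb? The forecaster judged that a pairing of this kind should cost little, and it thought the second methoxy group would add something to that cost. Where along the path would the saddle point sit? The forecaster pictured one bond partly made and the other hardly started, and it expected a ring closure that releases energy, so that the saddle point should come early.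

Now let us fix the names. In what follows, partner A is `[CH2:1]=[CH:8][C:6](=[CH2:7])OC`, which bears C1, C6, C7 and C8, and partner B is `CO/[CH:9]=[CH:3]/[N+](=O)[O-]`, which bears C3 and C9. From the drawings you can read what has to happen. C1-C3 forms and C7-C9 forms, and a six-membered carbon ring results. C8-C6 rises to a double bond. C1-C8 drops to a single bond, C6-C7 drops to a single bond, and C3-C9 drops to a single bond. The whole reaction is `CO[C:6]([CH:8]=[CH2:1])=[CH2:7].CO/[CH:9]=[CH:3]/[N+](=O)[O-]>>CO[C:6]1=[CH:8][CH2:1][C@@H:3]([N+](=O)[O-])[C@H:9](OC)[CH2:7]1`, and the transition state is endo, with the reacting atoms in a ring of six.

How close have the carbon atoms come at the top of the path? The optimised saddle point has C7-C9 at 2.06 Å at the transition state. On this contact, the forecast of 2.05 Å for C7-C9 was 0.01 Å too short, which counts as a hit. The other contact in the same structure is C1-C3 at 2.53 Å. The forecast of 2.65 Å for C1-C3 was 0.12 Å too long, which counts as a hit. For scale, the finished ring has C1-C3 at 1.52 Å at the product end of the path and C7-C9 at 1.53 Å.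

Which motion carries the system over the top? The saddle point has a single imaginary frequency of 419i cm-1, and within that mode C7-C9 makes up 76% of the stretching of the two forming bonds in the imaginary mode.

Distances are one gauge, and bond orders are another. A word on the term: by bond order is meant the Wiberg bond order in the IAO basis, at B3LYP-D3(BJ)/def2-SVP. By that gauge the bond order of C7-C9 at the transition state, 0.47, is larger than that of C1-C3, 0.20. You can turn these into progress along each bond: C7-C9 has covered 48% of the way to its product bond order at the transition state, while C1-C3 has covered 20% of the way to its product bond order. The bonds of the old pi system have moved too, and the calculation finds a bond order of 1.35 for C6-C7 and a bond order of 1.31 for C3-C9. For the pair of new bonds, the two forming bonds have made 34% of their change in bond order on average. As to the position of the saddle point, the blind forecast that the transition state would be early holds: the transition state is early.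

You now need energies, and a convention for them: energies are given in electronic energy with zero-point energy at ωB97M-V/def2-TZVP//B3LYP-D3(BJ)/def2-SVP in the gas phase, unless something else is named, and a barrier is counted from the separated molecules. How much does the closure release? Product against starting molecules comes out as a -41.3 kcal/mol reaction energy in electronic energy with zero-point energy between the separate, relaxed molecules of the two sides at ωB97M-V/def2-TZVP//B3LYP-D3(BJ)/def2-SVP in the gas phase. What does it cost to bend the two molecules into shape? Here the electronic distortion energy of partner A at B3LYP-D3(BJ)/def2-SVP in the gas phase, 22.0 kcal/mol, is larger than that of partner B, 18.0 kcal/mol. Set against that cost stands an electronic interaction energy of -28.4 kcal/mol between the two distorted partners at the transition state at B3LYP-D3(BJ)/def2-SVP in the gas phase. On the geometry's own energy surface the climb is an 11.5 kcal/mol barrier in electronic energy above the separated molecules at B3LYP-D3(BJ)/def2-SVP in the gas phase. And how high is the climb in the convention of this talk? The computed answer is a 19.9 kcal/mol barrier in electronic energy with zero-point energy above the separated molecules at ωB97M-V/def2-TZVP//B3LYP-D3(BJ)/def2-SVP in the gas phase. For this quantity, the blind forecast of 18.0 kcal/mol for the barrier in electronic energy with zero-point energy above the separated molecules at ωB97M-V/def2-TZVP//B3LYP-D3(BJ)/def2-SVP in the gas phase was 1.9 kcal/mol too low, which counts as a hit.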